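`COC(=O)[C:2]#[N+:3][N-:5]C.C[C:8]#[C:1]c1ccccn1`

Two bonds have to form, C2-C1 and N5-C8, in `COC(=O)[C:2]#[N+:3][N-:5]C.C[C:8]#[C:1]c1ccccn1>>COC(=O)[c:2]1[n:3][n:5](C)[c:8](C)[c:1]1-c1ccccn1`. On the left, C2 carries the ester group and N5 a methyl group, and N3 is bonded to both C2 and N5. On the alkyne, C8 carries a methyl group and C1 the pyridine ring. The new ring holds five atoms: C2, N3, N5, C8 and C1. In the computed bond orders, N3-N5, C2-N3 and C1-C8 go down along the path. As drawn, from left to right, this step is a 1,3-dipolar cycloaddition of a nitrile imine to an alkyne.

One saddle point connects these structures, so what is open is how to quote it. How high is it? What number comes out in each kind of energy? From which zero does the count start?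

Fix the convention before any number: what follows is electronic energy at ωB97M-V/def2-TZVP on geometries from B3LYP-D3(BJ)/def2-SVP in the gas phase wherever nothing else is named, with each barrier counted from the separated molecules. The calculation finds a barrier above the separated molecules, in electronic energy at ωB97M-V/def2-TZVP//B3LYP-D3(BJ)/def2-SVP in the gas phase that comes to 7.7 kcal/mol.

Now up the ladder of energy kinds. The next rung is a barrier above the separated molecules, in electronic energy with zero-point energy at ωB97M-V/def2-TZVP//B3LYP-D3(BJ)/def2-SVP in the gas phase that comes to 8.4 kcal/mol. At B3LYP-D3(BJ)/def2-SVP in the gas phase, electronic energy with zero-point energy in place of electronic energy moves the barrier, counted from the separated molecules, by 0.7 kcal/mol, which counts as about the same.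

The enthalpy of activation is the heat content of the transition state minus that of the reactants, meaning the electronic energy plus the thermal vibrational, rotational and translational terms and the pressure-volume work. For this step the calculation has a barrier above the separated molecules, in enthalpy at ωB97M-V/def2-TZVP//B3LYP-D3(BJ)/def2-SVP in the gas phase that comes to 8.0 kcal/mol. At B3LYP-D3(BJ)/def2-SVP in the gas phase, enthalpy in place of electronic energy moves the barrier, counted from the separated molecules, by 0.3 kcal/mol, which counts as about the same.

Then free energy, harmonic to start with, where the step shows a barrier above the separated molecules, in free energy (harmonic, 1 atm) at ωB97M-V/def2-TZVP//B3LYP-D3(BJ)/def2-SVP in the gas phase that comes to 22.4 kcal/mol. At B3LYP-D3(BJ)/def2-SVP in the gas phase, free energy (harmonic, 1 atm) in place of electronic energy raises the barrier, counted from the separated molecules, by 14.7 kcal/mol. Swapping the treatment of the low modes gives a barrier above the separated molecules, in free energy (low modes after Grimme, 1 atm) at ωB97M-V/def2-TZVP//B3LYP-D3(BJ)/def2-SVP in the gas phase that comes to 22.8 kcal/mol. The standard state is the last switch, and the harmonic treatment then stands at a barrier above the separated molecules, in free energy (harmonic, 1 M) at ωB97M-V/def2-TZVP//B3LYP-D3(BJ)/def2-SVP in the gas phase that comes to 20.6 kcal/mol. With both switches thrown, the step carries a barrier above the separated molecules, in free energy (low modes after Grimme, 1 M) at ωB97M-V/def2-TZVP//B3LYP-D3(BJ)/def2-SVP in the gas phase that comes to 20.9 kcal/mol.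

All of that counts from the separated molecules. What happens if the count starts at the complex of the two partners? Counted from the complex of the two partners the barrier in electronic energy at B3LYP-D3(BJ)/def2-SVP in the gas phase is 13.3 kcal/mol higher than counted from the separated molecules. One caution: in a basis of this size each partner borrows the other's basis functions once the two are close, which lowers the complex and the transition state by a few kcal/mol against the separated molecules (basis-set superposition).

Now the complex as zero for the other numbers. The same saddle point stands at a barrier above the complex of the two partners, in electronic energy at ωB97M-V/def2-TZVP//B3LYP-D3(BJ)/def2-SVP in the gas phase that comes to 17.2 kcal/mol. In free energy, this zero gives a barrier above the complex of the two partners, in free energy (low modes after Grimme, 1 M) at ωB97M-V/def2-TZVP//B3LYP-D3(BJ)/def2-SVP in the gas phase that comes to 17.4 kcal/mol.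

Where does the step lead? The minimum at the reactant end of the path is the starting point for this last count. The calculation gives a -96.4 kcal/mol reaction energy between the minima at the two ends of the path, in electronic energy at B3LYP-D3(BJ)/def2-SVP in the gas phase. The step has a -103.4 kcal/mol reaction energy between the minima at the two ends of the path, in electronic energy at ωB97M-V/def2-TZVP//B3LYP-D3(BJ)/def2-SVP in the gas phase.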